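`C[C@@H:9](c1ccc(C#N)cc1)/[CH:5]=[CH:4]\[CH:2]=[CH2:8]`

C9 is a saturated carbon that carries H9, a methyl group, a phenyl ring with a cyano group para to the point of attachment, and the chain carbon C5. C5 and C4 share the inner double bond of the diene chain, C4 and C2 are joined by a single bond, and C2 and C8 share the double bond at the methylene end. The step as drawn is `C[C@@H:9](c1ccc(C#N)cc1)/[CH:5]=[CH:4]\[CH:2]=[CH2:8]>>C/[C:9](c1ccc(C#N)cc1)=[CH:5]/[CH:4]=[CH:2]\[CH3:8]`. As drawn, from left to right, this step is a [1,5]-sigmatropic hydrogen shift. H9-C9 breaks and H9-C8 forms, which carries H9 from one end of the chain to the other. Along the chain, C9-C5 rises to a double bond and C4-C2 rises to a double bond, while C5-C4 drops to a single bond and C2-C8 drops to a single bond. C8 ends as a methyl group, and C9 now stands in a double bond with the phenyl ring still attached.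

The saddle point and the minima on both sides were optimised at B3LYP-D3(BJ)/def2-SVP, and each other level named here is a single point on those geometries. How high is the barrier to this shift, and how far does the number differ from level to level? What energy separates the two ends of the step?

Note that what follows is electronic energy at B3LYP-D3(BJ)/def2-SVP in the gas phase, with each barrier counted from the reactant at its lowest located minimum, wherever nothing else is named. For this hydrogen shift, the calculation arrives at a 33.2 kcal/mol barrier above the reactant at its lowest located minimum, in electronic energy at B3LYP-D3(BJ)/def2-SVP in the gas phase. Exchanging the basis set yields a 34.0 kcal/mol barrier above the reactant at its lowest located minimum, in electronic energy at B3LYP-D3(BJ)/6-31G(d)//B3LYP-D3(BJ)/def2-SVP in the gas phase. Staying with that basis set, the next single point yields a 37.0 kcal/mol barrier above the reactant at its lowest located minimum, in electronic energy at B3LYP/6-31G(d)//B3LYP-D3(BJ)/def2-SVP in the gas phase. A further functional with a further basis set completes the series, with a 37.4 kcal/mol barrier above the reactant at its lowest located minimum, in electronic energy at M06-2X/def2-TZVP//B3LYP-D3(BJ)/def2-SVP in the gas phase.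

Now the two ends of the step, the open chain with its stereocentre at C9 and the product with its methyl group at C8. Starting from the level of the geometry, the step has a reaction energy of -6.6 kcal/mol between the reactant and the product, each at its lowest located minimum, in electronic energy at B3LYP-D3(BJ)/def2-SVP in the gas phase. The first single point has a reaction energy of -7.6 kcal/mol between the reactant and the product, each at its lowest located minimum, in electronic energy at B3LYP-D3(BJ)/6-31G(d)//B3LYP-D3(BJ)/def2-SVP in the gas phase. The second one has a reaction energy of -7.9 kcal/mol between the reactant and the product, each at its lowest located minimum, in electronic energy at B3LYP/6-31G(d)//B3LYP-D3(BJ)/def2-SVP in the gas phase. The third one has a reaction energy of -5.4 kcal/mol between the reactant and the product, each at its lowest located minimum, in electronic energy at M06-2X/def2-TZVP//B3LYP-D3(BJ)/def2-SVP in the gas phase.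

How far does each single point lie from the level of the geometry? Taking the levels in the same order, from B3LYP-D3(BJ)/def2-SVP to B3LYP-D3(BJ)/6-31G(d)//B3LYP-D3(BJ)/def2-SVP the barrier, counted from the reactant at its lowest located minimum, moves by 0.8 kcal/mol: the two values count as about the same; both barriers are in electronic energy in the gas phase. With the next single point, from B3LYP-D3(BJ)/def2-SVP to B3LYP/6-31G(d)//B3LYP-D3(BJ)/def2-SVP the barrier, counted from the reactant at its lowest located minimum, rises by 3.8 kcal/mol; both barriers are in electronic energy in the gas phase. For the last of the three, from B3LYP-D3(BJ)/def2-SVP to M06-2X/def2-TZVP//B3LYP-D3(BJ)/def2-SVP the barrier, counted from the reactant at its lowest located minimum, rises by 4.2 kcal/mol; both barriers are in electronic energy in the gas phase.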